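`FC(F)(F)[C:8](/[CH:1]=[CH:3]\[CH3:2])=[CH:4]\F`

Notes to self on this one, reading the drawing before anything else. C2 is a methyl carbon sitting on C3, and it carries H2, the hydrogen that matters here. C3 is double-bonded to C1, and C1 is joined by a single bond to C8. C8 carries the trifluoromethyl group and is double-bonded to C4. C4 carries one fluorine and one hydrogen.

The reaction as drawn: `FC(F)(F)[C:8](/[CH:1]=[CH:3]\[CH3:2])=[CH:4]\F>>FC(F)(F)/[C:8](=[CH:1]/[CH:3]=[CH2:2])[CH2:4]F`.

As drawn, from left to right, this step is a [1,5]-sigmatropic hydrogen shift.

Reading the two sides against each other: H2-C2 breaks and H2-C4 forms. C2-C3 rises to a double bond, and so does C1-C8. C3-C1 drops to a single bond, and so does C8-C4.

From the structures one would expect no intermediate here, with the transfer of H2 and the shift of the double bonds expected to run as one concerted motion through a single transition state. The forecaster reasoned that the trifluoromethyl group would pull density out of the diene and raise the barrier a little, and that the fluorine on C4 would partly offset this by making C4 a slightly better acceptor. The forecaster argued that the barrier would stay near an intrinsic value, since the hydrogen would have to be shared between two carbons with the pi system only partly rearranged. The forecaster expected a nearly thermoneutral reaction, so the transition state should sit near the middle, and H2-C2 and H2-C4 should advance in step.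

Now the path itself. Here the level is B3LYP-D3(BJ)/def2-SVP in the gas phase, energies are told in electronic energy and a barrier is measured from the minimum at the reactant end of the path, save where something else is named. For H2-C2 and H2-C4, the bond orders are of Wiberg's kind, in the IAO basis.

In the calculation, with an eye on H2-C4 and H2-C2, the point at 25% of the stretch of the path in which the bonds change has an electronic energy at B3LYP-D3(BJ)/def2-SVP in the gas phase of 22.4 kcal/mol above the minimum at the reactant end of the path, with 1.79 Å for H2-C4 (bond order 0.12), 1.14 Å for H2-C2 (0.82).

Where does the transition state lie? The transition state lies at 50% of the stretch of the path in which the bonds change. Taking the position of that saddle point, the blind forecast that the transition state would be central holds: early or late is judged here by the bond orders: on average the two forming and breaking bonds have come 50% of their way at the transition state (early under 40%, late over 60%), which makes it central; the place on the way, in per cent of the stretch, is a second measure.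

How high is the pass? One figure from the calculation is a barrier that comes to 36.2 kcal/mol above the minimum at the reactant end of the path, in electronic energy at ωB97M-V/def2-TZVP//B3LYP-D3(BJ)/def2-SVP in the gas phase. The figure for the path's own geometry is a barrier that comes to 32.1 kcal/mol above the minimum at the reactant end of the path, in electronic energy at B3LYP-D3(BJ)/def2-SVP in the gas phase. The blind forecast of 36.0 kcal/mol for the barrier in electronic energy above the minimum at the reactant end of the path at B3LYP-D3(BJ)/def2-SVP in the gas phase lies 3.9 kcal/mol over the calculated value.

Do H2-C2 and H2-C4 change together or one after the other? H2-C2 reaches half of its change at 49% of the stretch of the path in which the bonds change, and H2-C4 reaches half of its change at 50% of that stretch. At the transition state, H2-C2 and H2-C4 are about equally far along. On the sequence, the blind forecast that the two bonds would change together along the path is left without a verdict here. The forecast that the path would run in one stage holds: along the path the bonds change in one stage.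

Then come H2-C4 and H2-C2 once more: the point at 94% of the stretch of the path in which the bonds change has an electronic energy at B3LYP-D3(BJ)/def2-SVP in the gas phase of 15.4 kcal/mol above the minimum at the reactant end of the path, with 1.11 Å for H2-C4 (bond order 0.87), 1.96 Å for H2-C2 (0.06).

From the point at 94% of that stretch the energy has 13.4 kcal/mol yet to fall to the minimum at the product end of the path. The calculation has a reaction energy that comes to 2.0 kcal/mol between the minima at the two ends of the path, in electronic energy at B3LYP-D3(BJ)/def2-SVP in the gas phase.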